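`COC(=O)[C:4](C#N)=[N+:7]=[N-:2].O=C[CH:9]=[CH2:5]`

Two bonds have to be made: C4-C9 forms and N2-C5 forms. No bond is broken outright. The partners are `COC(=O)[C:4](C#N)=[N+:7]=[N-:2]`, where C4 carries an ester group and a cyano group and is tied through N7 to the terminal N2, and `O=C[CH:9]=[CH2:5]`, where C9 carries the aldehyde group and C5 is a methylene end. The product is `COC(=O)[C@@:4]1(C#N)[N:7]=[N:2][CH2:5][C@@H:9]1C=O`. The reacting atoms C4, N7, N2, C5 and C9 form a ring of five atoms at the transition state.

How high is this saddle point, and what does its height depend on once the kind of energy is changed? A convention comes before any value: energies are given in electronic energy at ωB97M-V/def2-TZVP//B3LYP-D3(BJ)/def2-SVP in the gas phase, unless something else is named, and a barrier is counted from the separated molecules.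

What is the bare climb? For this saddle point the calculation finds a 21.0 kcal/mol barrier in electronic energy above the separated molecules at ωB97M-V/def2-TZVP//B3LYP-D3(BJ)/def2-SVP in the gas phase.

What does the vibrational ground level do to it? In the frequency calculation, going from electronic energy to electronic energy with zero-point energy at B3LYP-D3(BJ)/def2-SVP in the gas phase raises the barrier, counted from the separated molecules, by 1.1 kcal/mol. The result is a 22.1 kcal/mol barrier in electronic energy with zero-point energy above the separated molecules at ωB97M-V/def2-TZVP//B3LYP-D3(BJ)/def2-SVP in the gas phase.

What comes next on the ladder? The enthalpy of activation is the difference in heat content between the saddle point and the starting molecules, made of the electronic energy, the zero-point energy and the thermal terms. Computed for this step, going from electronic energy to enthalpy at B3LYP-D3(BJ)/def2-SVP in the gas phase moves the barrier, counted from the separated molecules, by 0.5 kcal/mol, which counts as about the same. This leaves a 21.5 kcal/mol barrier in enthalpy above the separated molecules at ωB97M-V/def2-TZVP//B3LYP-D3(BJ)/def2-SVP in the gas phase.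

What happens on the way to free energy? With all modes taken as harmonic, going from electronic energy to free energy (harmonic, 1 atm) at B3LYP-D3(BJ)/def2-SVP in the gas phase raises the barrier, counted from the separated molecules, by 13.5 kcal/mol. The step then has a 34.5 kcal/mol barrier in free energy (harmonic, 1 atm) above the separated molecules at ωB97M-V/def2-TZVP//B3LYP-D3(BJ)/def2-SVP in the gas phase.

Which standard state is meant? With the other standard state, going from electronic energy to free energy (harmonic, 1 M) at B3LYP-D3(BJ)/def2-SVP in the gas phase raises the barrier, counted from the separated molecules, by 11.6 kcal/mol. That corresponds to a 32.6 kcal/mol barrier in free energy (harmonic, 1 M) above the separated molecules at ωB97M-V/def2-TZVP//B3LYP-D3(BJ)/def2-SVP in the gas phase.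

How are the low modes handled? With the other treatment, going from electronic energy to free energy (low modes after Grimme, 1 M) at B3LYP-D3(BJ)/def2-SVP in the gas phase raises the barrier, counted from the separated molecules, by 12.5 kcal/mol, and the saddle point stands at a 33.5 kcal/mol barrier in free energy (low modes after Grimme, 1 M) above the separated molecules at ωB97M-V/def2-TZVP//B3LYP-D3(BJ)/def2-SVP in the gas phase. In the remaining combination, going from electronic energy to free energy (low modes after Grimme, 1 atm) at B3LYP-D3(BJ)/def2-SVP in the gas phase raises the barrier, counted from the separated molecules, by 14.4 kcal/mol. The same saddle point is then quoted with a 35.4 kcal/mol barrier in free energy (low modes after Grimme, 1 atm) above the separated molecules at ωB97M-V/def2-TZVP//B3LYP-D3(BJ)/def2-SVP in the gas phase.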